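The bonds come first, and this is the step that makes and breaks them: `[Rh+2:4]<-1<-2<-3<-4([O:1]C(C)=[O:6])(<-[n:3]5c(c(nc6ccc(NC(C)=O)cc56)-c5occc5)-c5occ[cH:5]5)<-[c-]5([c]4([c]3([c]1(C)[c]52C)C)C)C>>[Rh+2:4]<-1<-2<-3<-4<-5(<-[O:1]=C(C)[OH:6])([c:5]6ccoc6-c6[n:3]1c1c(nc6-c6ccco6)ccc(c1)NC(=O)C)<-[c-]1([c]5([c]2(C)[c]3(C)[c]41C)C)C`. By the drawing, Rh4-C5 and H5-O6 form, and C5-H5 breaks. The step is a carbon-hydrogen cleavage at rhodium in which a bound carboxylate takes the hydrogen. The ligands on Rh4 at the start include pentamethylcyclopentadienyl and acetate. N3, a quinoxaline nitrogen, also sits on the metal, and the ring carbon beside it carries the furan that holds C5 and H5, with a second furan and an acetamide group further out. Joining Rh4 to C5 makes a five-membered ring through N3. At the end the acetate has become acetic acid, held on the metal through O1 with the former H5 on O6. The start is the form with one carboxylate arm free, and the cost of reaching it from the chelate is left out. At the start C5 is within reach of Rh4, a contact that is not drawn. The whole holds one positive charge, and the counterion was left out. The neural network potential OrbMol v2 provided coordinates and energies.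

Working from the drawing, the type of step and a note on the start, with no number in hand, the forecaster took the metal for a cationic, electron-poor centre held by the strongly donating methylated ring, with N3 as the directing donor. The forecaster read the acetate as held through O1 only, with O6 free and pointing at H5, and pictured one concerted step in which the bond from metal to carbon forms as the proton crosses. With C5 already touching the metal and the acetate already open, the forecaster reckoned that the barrier covered only the stretching of the bond from C5 to H5 and the transfer of the proton, with no reorganisation of ligands. The electron-rich furan ought to give C5 readily to the cationic metal, the forecaster reasoned, and the new five-membered ring through N3 looked reasonably unstrained, which argued for a modest barrier. Against that the forecaster set the crowded methylated ring, the twist needed to bring the furan into the chelate plane and the neighbouring second furan, each adding some cost. The charge seemed well held within the complex, so the forecaster feared no large penalty from the gas phase. At the saddle point the forecaster pictured the bond from Rh4 to C5 almost fully formed and the proton roughly midway between C5 and O6.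

OrbMol v2 aims to copy ωB97M-V/def2-TZVPD, and a small network taught at this level on like steps corrected its electronic energies. Zero-point energy is missing from the electronic energies, and a hydrogen moves in this step. Counting starts at the first minimum, with gas-phase electronic energy. The computation returns a barrier that comes to 12.5 kcal/mol. The barrier comes from one starting conformer. For the barrier the guess came to 13.0 kcal/mol, 0.5 kcal/mol too high. The end lies at -0.3 kcal/mol against the start, which counts as level.

Now for the atoms themselves. Rh4-C5 is 2.57 Å in the first minimum, 2.22 Å in the transition state and 2.02 Å in the second minimum. For Rh4-C5 in the transition structure the forecast was 2.20 Å, 0.02 Å too short. C5-H5 runs from 1.08 Å in the first minimum to 1.35 Å in the transition state. The guess of 1.36 Å for C5-H5 at the saddle was 0.01 Å too long. At the saddle point H5-O6 is 1.27 Å, in the second minimum 0.98 Å, and at the transition state the angle C5-H5-O6 comes to 172°. The rest of the shell around the metal is here for your files. At the transition state Rh4-O1 is 2.09 Å; it is 2.05 Å in the first minimum and 2.16 Å in the second minimum. Rh4-N3 is 2.14 Å in the first minimum, 2.15 Å at the transition state and 2.18 Å in the second minimum. At the saddle point the angle N3-Rh4-C5 is 77°, in the second minimum 78°, and the angle O1-Rh4-C5 is 97° at the saddle. Only this one step of the cycle was calculated.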